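The oxazol-2-yl member: `COC(=O)[N-:9]/[N+:8](C)=[N:1]/C.c1coc([C:7]#[CH:4])n1>>COC(=O)[N:9]1[N:8](C)[N:1](C)[CH:4]=[C:7]1c1ncco1`

The 3-furyl member: `COC(=O)[N-:9]/[N+:8](C)=[N:1]/C.c1cc([C:7]#[CH:4])co1>>COC(=O)[N:9]1[N:8](C)[N:1](C)[CH:4]=[C:7]1c1ccoc1`

The two reactions drawn here belong to one class: read from left to right, each is a 1,3-dipolar cycloaddition of an azimine to an alkyne.

Both members start from one and the same azimine, a chain of three nitrogens, N1, N8 and N9. N1 carries a methyl group and is drawn double-bonded to N8, which carries a second methyl group and the positive charge. N9 carries the negative charge and a methyl ester group. Each partner is a terminal alkyne: C4 holds a hydrogen, and C7 holds a five-membered ring. The two ends of the nitrogen chain meet the two alkyne carbons: the new N1-C4 bond forms at one end and the new N9-C7 bond forms at the other. N1-N8 drops to a single bond, and C4-C7 drops to a double bond. No atom leaves either molecule. The one group that is changed sits on C7, an atom that takes on one of the new bonds. In the oxazol-2-yl member it is an oxazole ring, with one oxygen and one nitrogen, joined through the carbon that lies between those two atoms. In the 3-furyl member it is a furan ring, with one oxygen, joined through a carbon one atom removed from that oxygen. Each product is a neutral five-membered ring of N1, N8, N9, C7 and C4, with the double bond between C4 and C7 and the changed group on C7.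

A barrier means, for both members, the height above the separated molecules; the numbers compared are barriers at B3LYP-D3(BJ)/def2-SVP in the gas phase; gaps of 1.0 kcal/mol or less are left uncalled; both kinds of energy rest on the geometries computed at B3LYP-D3(BJ)/def2-SVP, and the harmonic frequencies are computed there too; the free energies are for 298.15 K, each molecule taken as an ideal gas at 1 atm; two freely moving molecules have become one body at the saddle point, which trades translation and rotation for vibration, and the free energy counts this trade where the electronic energy does not.

The barriers in electronic energy are 3.9 kcal/mol for the oxazol-2-yl member and 5.3 kcal/mol for the 3-furyl member: the oxazol-2-yl member has the lower barrier, by 1.4 kcal/mol.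

The oxazol-2-yl member's barrier stands at 17.3 kcal/mol and the 3-furyl member's at 19.4 kcal/mol in free energy; the gap is 2.1 kcal/mol, and the lower barrier is the oxazol-2-yl member's.

Going from electronic energy to free energy, the barrier of the oxazol-2-yl member moves by +13.4 kcal/mol, that of the 3-furyl member by +14.1 kcal/mol; the 3-furyl member's barrier less the oxazol-2-yl member's makes a gap of +1.4 kcal/mol before the change and of +2.1 kcal/mol after, a move of 0.7 kcal/mol.

Over 532 counted pairs, made of 359 reactions of this class, the median size of a barrier's move is 13.1 kcal/mol, that of a gap's move 0.5 kcal/mol; 1.0 kcal/mol or less is the move of eight gaps in ten; of the 355 pairs whose gap is called in electronic energy, the order in free energy is the same in 315, the reverse in 1 and too close to call in 39; the count takes in this pair too.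

If a further pair of this class is in question, the gap in electronic energy carries over to free energy as it is, within 1.0 kcal/mol in eight cases of ten; against a gap's 0.5 kcal/mol, a barrier's own median move is 13.1 kcal/mol: twice as much or more; the 1.0 kcal/mol comes from the spread of the gaps' moves and says nothing of the error of the harmonic treatment.

Worked on this pair: a move of 0.7 kcal/mol, within the allowance of 1.0 kcal/mol; and the order stands: the lower barrier is the oxazol-2-yl member's in electronic energy and in free energy.

How often such an estimate holds was counted on some computed cases of the class; for further cases it may hold less often.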